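How far along its path does the saddle point of this step lie, and how does that stand among the other steps of its kind?

Let us start at the reactant end of the path, before any bond has started to change, with both molecules intact. The reaction as drawn runs `[CH:9]#[N+:1][NH-:8].CS(=O)(=O)[C:7]#[N:4]>>CS(=O)(=O)[c:7]1[nH:8][n:1][cH:9][n:4]1`. The step drawn here, read from left to right, is a 1,3-dipolar cycloaddition of a nitrile imine to a nitrile.

Take the left-hand molecule, the nitrile imine. It is a chain of three heavy atoms, C9, N1 and N8, with N1 in the middle. C9 carries one hydrogen and is joined to N1 by a triple bond. N1 carries the formal positive charge and bears no hydrogen. N8 carries one hydrogen and the formal negative charge, and a single bond joins it to N1. So the two ends of the chain are C9 and N8, and at each end the one substituent is a hydrogen.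

Now the right-hand molecule, the nitrile. Its carbon, C7, is joined to N4 by a triple bond, and N4 bears nothing else. On its other side C7 carries a methylsulfonyl group: a sulfur atom bound directly to C7, with two doubly bound oxygens and a methyl group on it. That group is the one substituent other than hydrogen on any atom that takes part in the new bonds.

Next, what has to change between the two ends of the path. Two bonds form. C9-N4 forms between the carbon end of the chain and the nitrile nitrogen, and N8-C7 forms between the nitrogen end of the chain and the nitrile carbon. The product is a ring of five atoms, running C7, N8, N1, C9, N4 and back to C7. C9-N1 and N4-C7 are triple bonds as drawn on the left, and on the right both are ring bonds. Both go down in order, and neither of them breaks. The formal charges on N1 and N8 are gone in the drawn product. There C7 still carries the methylsulfonyl group, N8 and C9 still carry their hydrogens, and the ring with its substituents holds every atom of both molecules.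

At B3LYP-D3(BJ)/def2-SVP in the gas phase: electronic energies, counted from the complex of the two partners; a bond's progress is the share made of its change in Wiberg bond order between the path's two ends. The step has a barrier of 5.0 kcal/mol and a reaction energy of -85.2 kcal/mol. The saddle point in numbers: C9-N4 2.43 Å (bond order 0.19) and N8-C7 2.06 Å (bond order 0.30). There the two forming bonds have come 17% of their way on the mean; in its class, 47 steps computed alike, the median is 17% and eight of ten lie between 15% and 18%: this step lies at that median. Up to a reaction energy of -78.0 kcal/mol, their median, these steps make up the more downhill half, with saddle points at a median of 17%; the other half at 17%: within a point of each other: in this class the two halves do not part; this step is of the more downhill half. From class to class: of the 154 classes computed alike, the third whose median reaction energies are the most downhill (-108.0 kcal/mol to -35.0 kcal/mol) has its classes' saddle points at a median of 26%, the middle third 39%, the third at the uphill end (-10.0 kcal/mol to +38.3 kcal/mol) 51%; this step's class, at -78.0 kcal/mol, is of the first third; for related steps textbooks know this direction, the more downhill the earlier the saddle point, as the Hammond postulate. Eight of ten or more of the steps of this step's class keep within 2 points of its median; allow for as much on a next step of the class.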